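How far does the barrier of this alpha-oxoketene step move from one kind of calculation to the other, and what do I allow for on a next step of its class?

Start with the groups at the reacting atoms, in the reaction as drawn: `C[C:9](=[O:2])[CH:1]=[C:6]=[O:3].N#Cc1cccc([CH:8]=[O:4])c1>>C[C:9]1=[CH:1][C:6](=[O:3])[O:4][C@H:8](c2cccc(C#N)c2)[O:2]1`.

The step drawn here, read from left to right, is a [4+2] cycloaddition of an alpha-oxoketene with a carbonyl compound to a 1,3-dioxin-4-one.

Take the alpha-oxoketene, `C[C:9](=[O:2])[CH:1]=[C:6]=[O:3]`, atom by atom. C9 carries a methyl group and a doubly bonded O2. C1 carries one hydrogen and stands between C9 and C6. C6 is the ketene carbon, with double bonds to C1 and to O3. The chain O2, C9, C1, C6 gives the new ring its four atoms.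

The aldehyde, `N#Cc1cccc([CH:8]=[O:4])c1`, gives the other two, C8 and O4. C8 carries one hydrogen, a doubly bonded O4 and a benzene ring, and that benzene ring has a cyano group meta to C8. The cyano group and the methyl group on C9 stand outside the bonds that change.

Two bonds form, and they join the two molecules at both ends of the chain: O2-C8 is one new bond, and C6-O4 is the other. In the same step C9-C1 rises to a double bond. O2-C9 drops to a single bond, C1-C6 drops to a single bond, and C8-O4 drops to a single bond. No atom leaves: every atom of both molecules stands in the product.

The product, `C[C:9]1=[CH:1][C:6](=[O:3])[O:4][C@H:8](c2cccc(C#N)c2)[O:2]1`, holds a new six-membered ring with two ring oxygens. C8 now bears O2 and O4 beside its hydrogen and its benzene ring, C6 bears O3 as a carbonyl oxygen beside O4, and C9 bears O2 and the methyl group.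

Barriers from the complex of the two partners, in electronic energy, in the gas phase, on geometries optimised at B3LYP-D3(BJ)/def2-SVP. A complex of the two molecules lies 8.9 kcal/mol below them at B3LYP-D3(BJ)/def2-SVP, and the saddle point 2.0 kcal/mol below them: counted from the separated molecules the barrier would be negative, so the barriers here count from the complex. The depth of the complex is no sharp number here: in a double-zeta basis close partners borrow each other's basis functions, and that lowers both the complex and the transition state by a few kcal/mol against the separated molecules. Between B3LYP-D3(BJ)/def2-SVP and ωB97M-V/def2-TZVP this step's barrier moves by +3.7 kcal/mol: from 6.9 kcal/mol to 10.6 kcal/mol. For that change the class's median is +3.2 kcal/mol over 248 steps computed alike; eight of ten lie between +2.1 kcal/mol and +3.8 kcal/mol; this step lies inside that span. Add the class's median to a barrier at B3LYP-D3(BJ)/def2-SVP: in eight of ten or more of these steps the sum lay within 1.1 kcal/mol of the barrier at ωB97M-V/def2-TZVP; on a next step of the class allow for as much. For this step too the sum came within the allowance: 10.1 kcal/mol, 0.5 kcal/mol from its barrier at ωB97M-V/def2-TZVP; with nothing added the two barriers lie 3.7 kcal/mol apart; this step is itself among the 248 steps counted.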